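`FC(F)(F)[C:5]1=[C:3](C(F)(F)F)[C@:6]2(C3CC3)O[C@H:4]1[CH:9]=[CH:2]2>>FC(F)(F)[c:5]1[c:3](C(F)(F)F)[c:6](C2CC2)o[cH:4]1.[CH:2]#[CH:9]`

`FC(F)[C@@:6]12O[C@@H:4]([CH:9]=[CH:2]1)[C:5](C(F)(F)F)=[C:3]2C(F)(F)F>>FC(F)[c:6]1o[cH:4][c:5](C(F)(F)F)[c:3]1C(F)(F)F.[CH:2]#[CH:9]`

The two reactions drawn here belong to one class: read from left to right, each is a retro-Diels-Alder loss of an alkyne from a 7-oxanorbornadiene to a furan.

Both reactions start from the same bicyclic skeleton. Six carbons make up its carbocyclic ring, and a single oxygen bridges that ring. The oxygen is attached to the two bridgehead carbons, C6 and C4. One two-carbon bridge is the double bond C3-C5, with a trifluoromethyl group on each of its carbons. The other is the double bond C2-C9, with one hydrogen on each of its carbons. C4 bears a hydrogen. In each reaction two bonds break, C6-C2 and C4-C9. C3-C5 drops to a single bond, and C6-C3 and C5-C4 rise to double bonds. C9-C2 rises to a triple bond. The one group that is changed sits on C6: a cyclopropyl group in the cyclopropyl member and a difluoromethyl group in the difluoromethyl member. C6 is an atom that loses a bond, and the changed group therefore stands directly on a reacting atom. None of the bonds within that group is among those that break. Each reaction gives two products. One is a furan, a five-membered ring of four carbons and one oxygen, which keeps the changed group on C6 and the trifluoromethyl groups on C3 and C5. The other, in both members, is acetylene, made up of C2 and C9 with their hydrogens.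

A barrier means, for both members, the height above the reactant at its lowest located minimum; electronic energy and the level B3LYP-D3(BJ)/def2-SVP apply to every barrier here; gaps of 1.0 kcal/mol or less are left uncalled; both media use one set of geometries, optimised in the gas phase. For the cyclopropyl member the barrier in the gas phase is 35.4 kcal/mol, for the difluoromethyl member it is 37.0 kcal/mol; the gap is 1.6 kcal/mol, and the lower barrier is the cyclopropyl member's. In a conductor-like polarizable continuum model of toluene the barrier is 35.2 kcal/mol for the cyclopropyl member and 36.9 kcal/mol for the difluoromethyl member, a gap of 1.7 kcal/mol with the cyclopropyl member as the lower. The barriers move by -0.2 kcal/mol for the cyclopropyl member and by -0.1 kcal/mol for the difluoromethyl member between the gas phase and the conductor-like model of toluene; taken as the difluoromethyl member's barrier less the cyclopropyl member's, the gap is +1.6 kcal/mol in the gas phase and +1.7 kcal/mol in the conductor-like model of toluene, a move of 0.1 kcal/mol. With 202 pairs of 157 reactions of this class counted, the median size of a barrier's move is 0.1 kcal/mol, that of a gap's move 0.1 kcal/mol; 0.2 kcal/mol or less is the move of eight gaps in ten; among the 95 pairs with a called gap in the gas phase the order is the same in the conductor-like model of toluene for 93, the other way round for none and too close to call for 2; the count takes in this pair too. With a further pair of the class in view, carry the gap over from the gas phase to the conductor-like model of toluene unchanged and allow 0.2 kcal/mol, which covers eight cases of ten; a single barrier moves no further here than a gap: 0.1 kcal/mol in the median against 0.1 kcal/mol; how true the continuum model is lies outside these numbers. This pair's gap moves by 0.1 kcal/mol, within the allowance of 0.2 kcal/mol; the pair's order holds: the cyclopropyl member has the lower barrier in the gas phase and in the conductor-like model of toluene.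

How often such an estimate holds was counted on some computed cases of the class; for further cases it may hold less often.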